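`O=[C:5]=[C:4](Cl)Cl.N#C[C:9]#[CH:7]`

We have two bonds to make, C4-C7 and C5-C9, and here is the step on the board: `O=[C:5]=[C:4](Cl)Cl.N#C[C:9]#[CH:7]>>N#C[C:9]1=[CH:7][C:4](Cl)(Cl)[C:5]1=O`. Nothing drawn on the left comes apart entirely. C4-C5 drops to a single bond, and C9-C7 goes from a triple bond to a double bond. Let us read the partners. C4 carries the two chlorines, C5 carries the oxygen, C9 carries the cyano group and C7 carries the hydrogen. So C4 finds C7 and C5 finds C9. The drawn product has a four-membered ring.

As drawn, from left to right, this step is a [2+2] cycloaddition of a ketene with an alkyne to a cyclobutenone.

We now ask two things of this step. How high does the saddle point stand between these two ends? And when one of us writes the barrier on the board, which number is meant? The same saddle point carries several values, and we go through them one kind of energy at a time. Before we write any number, we agree on the convention: the level is ωB97M-V/def2-TZVP//B3LYP-D3(BJ)/def2-SVP in the gas phase, the energies are given in electronic energy and a barrier is counted from the separated molecules, unless something else is named.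

We begin with the bare electronic energy, where the step has a barrier that comes to 28.7 kcal/mol above the separated molecules, in electronic energy at ωB97M-V/def2-TZVP//B3LYP-D3(BJ)/def2-SVP in the gas phase. Zero-point energy is the next term on the board, and with it the calculation gives a barrier that comes to 28.3 kcal/mol above the separated molecules, in electronic energy with zero-point energy at ωB97M-V/def2-TZVP//B3LYP-D3(BJ)/def2-SVP in the gas phase. Going from electronic energy to electronic energy with zero-point energy at B3LYP-D3(BJ)/def2-SVP in the gas phase moves the barrier, counted from the separated molecules, by 0.4 kcal/mol: the two values count as about the same.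

Then we turn to enthalpy. The enthalpy of activation is the heat taken up at constant pressure in going from the separated molecules to the saddle point. For our step, enthalpy gives a barrier that comes to 27.9 kcal/mol above the separated molecules, in enthalpy at ωB97M-V/def2-TZVP//B3LYP-D3(BJ)/def2-SVP in the gas phase. Going from electronic energy to enthalpy at B3LYP-D3(BJ)/def2-SVP in the gas phase moves the barrier, counted from the separated molecules, by 0.8 kcal/mol: the two values count as about the same.

Free energy comes next, and we start with the harmonic treatment of the vibrations. Here the step carries a barrier that comes to 38.6 kcal/mol above the separated molecules, in free energy (harmonic, 1 atm) at ωB97M-V/def2-TZVP//B3LYP-D3(BJ)/def2-SVP in the gas phase. Going from electronic energy to free energy (harmonic, 1 atm) at B3LYP-D3(BJ)/def2-SVP in the gas phase raises the barrier, counted from the separated molecules, by 9.9 kcal/mol.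

Now we change how the low modes are handled and use the scheme after Grimme, keeping the same standard state. The step then has a barrier that comes to 39.3 kcal/mol above the separated molecules, in free energy (low modes after Grimme, 1 atm) at ωB97M-V/def2-TZVP//B3LYP-D3(BJ)/def2-SVP in the gas phase. Going from electronic energy to free energy (low modes after Grimme, 1 atm) at B3LYP-D3(BJ)/def2-SVP in the gas phase raises the barrier, counted from the separated molecules, by 10.6 kcal/mol.

The last switch is the standard state. In the harmonic treatment the step now shows a barrier that comes to 36.7 kcal/mol above the separated molecules, in free energy (harmonic, 1 M) at ωB97M-V/def2-TZVP//B3LYP-D3(BJ)/def2-SVP in the gas phase. Going from electronic energy to free energy (harmonic, 1 M) at B3LYP-D3(BJ)/def2-SVP in the gas phase raises the barrier, counted from the separated molecules, by 8.0 kcal/mol. With the low modes after Grimme, the step shows a barrier that comes to 37.4 kcal/mol above the separated molecules, in free energy (low modes after Grimme, 1 M) at ωB97M-V/def2-TZVP//B3LYP-D3(BJ)/def2-SVP in the gas phase. Going from electronic energy to free energy (low modes after Grimme, 1 M) at B3LYP-D3(BJ)/def2-SVP in the gas phase raises the barrier, counted from the separated molecules, by 8.7 kcal/mol.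

Where does the step lead? The path has a reaction energy of -47.9 kcal/mol between the minima at the two ends of the path, in electronic energy at B3LYP-D3(BJ)/def2-SVP in the gas phase. The path also has a reaction energy of -48.9 kcal/mol between the minima at the two ends of the path, in electronic energy at ωB97M-V/def2-TZVP//B3LYP-D3(BJ)/def2-SVP in the gas phase.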